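`COC(=O)C[N+:5](=[CH2:1])[O-:4].CO[CH:2]=[CH2:9]>>COC(=O)C[N:5]1[CH2:1][CH2:9][C@@H:2](OC)[O:4]1`

`c1ccc([N+:5](=[CH2:1])[O-:4])cc1.CO[CH:2]=[CH2:9]>>CO[C@H:2]1[O:4][N:5](c2ccccc2)[CH2:1][CH2:9]1`

The pair shown is made of two reactions of a single class: each time, from left to right as drawn, a 1,3-dipolar cycloaddition of a nitrone to an alkene.

One group separates the two reactions: the substituent on N5, a (methoxycarbonyl)methyl group in the (methoxycarbonyl)methyl member and a phenyl group in the phenyl member. The left-hand side of each reaction holds two separate molecules. One is the nitrone, in which N5 carries a formal positive charge and is double-bonded to the methylene carbon C1 and single-bonded to O4, which carries a formal negative charge. The other is the alkene, in which C2, bearing a methoxy group, is double-bonded to the methylene carbon C9. The right-hand side holds one neutral molecule with a five-membered ring, running N5, C1, C9, C2, O4. Two bonds form: C1-C9 and O4-C2. C1-N5 drops to a single bond, and C9-C2 drops to a single bond. On both sides the changed group sits on N5, an atom whose bonds change; on the right-hand side N5 is a ring atom next to C1 and O4. In the (methoxycarbonyl)methyl member a methylene carbon is bonded to N5 and bears the ester group; in the phenyl member a carbon of the phenyl ring is bonded to N5.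

One definition serves both members: right-hand side less left-hand side, taken between the separate, relaxed molecules of the two sides; the structures of reactants and products were optimised once, at B3LYP-D3(BJ)/def2-SVP, and both levels use them; lower means further towards the negative; at 1.0 kcal/mol or less apart, two reaction energies are too close to call; gas phase and electronic energy are common to the four reaction energies.

At B3LYP-D3(BJ)/def2-SVP the (methoxycarbonyl)methyl member shows a reaction energy of -38.6 kcal/mol, the phenyl member one of -41.1 kcal/mol, so that the phenyl member lies 2.5 kcal/mol lower.

At B3LYP-D3(BJ)/def2-TZVP, -30.8 kcal/mol is computed as the reaction energy of the (methoxycarbonyl)methyl member, -33.1 kcal/mol as that of the phenyl member: the phenyl member is lower in reaction energy by 2.3 kcal/mol.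

The difference, the phenyl member's reaction energy less the (methoxycarbonyl)methyl member's, is itself a reaction energy: that of a formal exchange, the phenyl member's reaction run forwards and the (methoxycarbonyl)methyl member's run backwards.

Putting B3LYP-D3(BJ)/def2-TZVP in place of B3LYP-D3(BJ)/def2-SVP shifts the (methoxycarbonyl)methyl member's reaction energy by +7.8 kcal/mol and the phenyl member's by +8.0 kcal/mol; that takes the difference from -2.5 kcal/mol to -2.3 kcal/mol: a change of 0.2 kcal/mol.

The count for this class covers 542 pairs built from 654 reactions: by size, reaction energies shift by 7.4 kcal/mol in the median and differences change by 0.6 kcal/mol; eight in ten differences change by no more than 1.2 kcal/mol; 389 pairs can be ranked at B3LYP-D3(BJ)/def2-SVP, and at B3LYP-D3(BJ)/def2-TZVP the ranking is unchanged in 358, reversed in none and lost, as too close, in 31; the pairs counted for the class include this pair.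

In the case of one more pair from this class, no correction is applied: the difference at B3LYP-D3(BJ)/def2-SVP is taken over at B3LYP-D3(BJ)/def2-TZVP, and eight times out of ten that misses by 1.2 kcal/mol or less; the lower member stays the lower in 358 of 389 pairs that can be ranked; a difference changes by 0.6 kcal/mol in the median, a reaction energy on its own shifts by 7.4 kcal/mol: at least twice as much; the 1.2 kcal/mol reflects how the differences scatter, not how accurate either level is.

Carried over unchanged, this pair's difference would be off by 0.2 kcal/mol, within the 1.2 kcal/mol allowed; and the phenyl member keeps the lower reaction energy from B3LYP-D3(BJ)/def2-SVP to B3LYP-D3(BJ)/def2-TZVP.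

How often such an estimate holds was counted on some computed cases of the class; for further cases it may hold less often.

The reaction energies are better taken from ωB97M-V/def2-TZVP, which on the same geometries gives -41.6 kcal/mol for the (methoxycarbonyl)methyl member and -43.4 kcal/mol for the phenyl member.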